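`CC[N:4]=[N+:7]=[N-:2].COC(=O)OC[C:5]#[CH:1]>>CC[n:4]1[n:7][n:2][cH:1][c:5]1COC(=O)OC`

`C=CC[N:4]=[N+:7]=[N-:2].COC(=O)OC[C:5]#[CH:1]>>C=CC[n:4]1[n:7][n:2][cH:1][c:5]1COC(=O)OC`

Each of the two reactions drawn here, read from left to right, is a 1,3-dipolar cycloaddition of an azide to an alkyne.

Both the ethyl member and the allyl member use the same alkyne: a terminal triple bond between C1, which carries hydrogen, and C5, which carries a methylene group linked through oxygen to a methyl carbonate. Both also use an organic azide, a chain of three nitrogens in which N4 carries the carbon substituent, N7 stands in the middle with the formal positive charge, and N2 is the end atom with the formal negative charge. In each reaction two bonds form, N4-C5 and N2-C1, and no bond breaks as drawn. The azide's N7-N2 and the alkyne's C5-C1 stand as ring bonds in the product. One group is changed, the substituent on N4: an ethyl group in the ethyl member, an allyl group in the allyl member. It sits directly on a reacting atom, one that gains a bond. The double bond of the allyl group lies one methylene carbon away from N4 and is drawn unchanged in the product. Each product is a triazole with a five-membered ring of three nitrogens and two carbons. Ring nitrogen N4 keeps the changed group, the neighbouring ring carbon C5 keeps the carbonate arm, and C1 keeps its hydrogen.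

The geometries come from the gas phase for both media; every barrier below is an electronic energy at B3LYP-D3(BJ)/def2-SVP; gaps of 1.0 kcal/mol or less are left uncalled; the two barriers have the same kind of zero: the separated molecules. In the gas phase one finds a barrier of 10.8 kcal/mol for the ethyl member and of 8.3 kcal/mol for the allyl member; the gap is 2.5 kcal/mol, and the lower barrier is the allyl member's. In a conductor-like polarizable continuum model of acetonitrile the calculation gives 13.3 kcal/mol for the ethyl member and 11.4 kcal/mol for the allyl member; the gap is 1.9 kcal/mol, and the lower barrier is the allyl member's. With the change of medium the ethyl member's barrier moves by +2.5 kcal/mol and the allyl member's by +3.1 kcal/mol; with its sign, as the allyl member's barrier less the ethyl member's, the gap reads -2.5 kcal/mol and then -1.9 kcal/mol: a move of 0.6 kcal/mol. Over 420 counted pairs, made of 327 reactions of this class, the sizes of the moves have these medians: 2.0 kcal/mol for a barrier, 0.3 kcal/mol for a gap; for eight of ten gaps the move is 0.8 kcal/mol or less; where the gap is called in the gas phase, in 226 pairs, the order holds in the conductor-like model of acetonitrile in 185, turns in none and is too close to call in 41; the count takes in this pair too. For a further pair of this class, the gap in the conductor-like model of acetonitrile is estimated as the gap in the gas phase, plus or minus 0.8 kcal/mol in eight cases of ten; against a gap's 0.3 kcal/mol, a barrier's own median move is 2.0 kcal/mol: twice as much or more; the 0.8 kcal/mol comes from the spread of the gaps' moves and says nothing of the error of the continuum model. This pair's gap moves by 0.6 kcal/mol, within the allowance of 0.8 kcal/mol; the allyl member has the lower barrier in the gas phase and in the conductor-like model of acetonitrile alike: the order holds.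

How often such an estimate holds was counted on some computed cases of the class; for further cases it may hold less often.

Outside that comparison, on the same geometries, the more reliable ωB97M-V/def2-TZVP gives gas-phase barriers of 16.9 kcal/mol for the ethyl member and 16.2 kcal/mol for the allyl member. By those values the two barriers are too close to rank. In acetonitrile, by the same solvent shifts as above, they become 19.4 kcal/mol for the ethyl member and 19.3 kcal/mol for the allyl member, so there the two barriers are too close to rank.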